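What sits on the reacting atoms in `C/[N+:6]([O-:3])=[CH:5]/c1ccccc1Cl.FC[C:9]#[CH:7]>>C[N:6]1[O:3][C:9](CF)=[CH:7][C@@H:5]1c1ccccc1Cl`? In the first molecule, N6 carries a methyl group and O3, while C5 carries one hydrogen and a phenyl ring with a chlorine beside the point of attachment. In the second molecule, C7 bears a hydrogen and C9 the fluoromethyl group, with a triple bond between them. The new bonds are C5-C7 and O3-C9. C5-N6 drops to a single bond, and C7-C9 to a double bond. The product holds a ring of five atoms.

As drawn, from left to right, this step is a 1,3-dipolar cycloaddition of a nitrone to an alkyne.

How high should the barrier be? The forecaster reasoned that conjugation with the aryl ring would stabilise the reactant and slightly raise the barrier. The chlorine was thought to add some resistance near C5. The fluoromethyl group should trim the barrier slightly by lowering the alkyne's orbital energies. The forecaster argued that alkynes would react more slowly with nitrones than alkenes. How far downhill should the step go? The forecaster reasoned that two pi bonds would give way to two single bonds. Lost aryl conjugation should cost a little. The forecaster thought that the energetic triple bond would make the step strongly downhill.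

A number means nothing until its terms are fixed: here the level is ωB97M-V/def2-TZVP//B3LYP-D3(BJ)/def2-SVP in the gas phase, energies are told in electronic energy and a barrier is measured from the separated molecules, save where something else is named. What, then, is the height of the saddle point? The calculation puts it at a barrier of 11.2 kcal/mol at ωB97M-V/def2-TZVP//B3LYP-D3(BJ)/def2-SVP in the gas phase, in electronic energy, above the separated molecules. The blind forecast of 15.0 kcal/mol for the barrier in electronic energy above the separated molecules at ωB97M-V/def2-TZVP//B3LYP-D3(BJ)/def2-SVP in the gas phase came out 3.8 kcal/mol too high.

Is the bare electronic number enough? Zero-point energy brings a barrier of 12.0 kcal/mol at ωB97M-V/def2-TZVP//B3LYP-D3(BJ)/def2-SVP in the gas phase, in electronic energy with zero-point energy, above the separated molecules. Enthalpy brings a barrier of 11.6 kcal/mol at ωB97M-V/def2-TZVP//B3LYP-D3(BJ)/def2-SVP in the gas phase, in enthalpy, above the separated molecules. Free energy, the next question, comes to a barrier of 24.8 kcal/mol at ωB97M-V/def2-TZVP//B3LYP-D3(BJ)/def2-SVP in the gas phase, in free energy (harmonic, 1 atm), above the separated molecules.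

How far can a harmonic treatment of soft vibrations be trusted? The treatment of low modes after Grimme gives each vibration an entropy between that of a harmonic oscillator and that of a free rotor, the softer the vibration the closer to the rotor, while zero-point energy and enthalpy stay harmonic. This treatment yields a barrier of 25.4 kcal/mol at ωB97M-V/def2-TZVP//B3LYP-D3(BJ)/def2-SVP in the gas phase, in free energy (low modes after Grimme, 1 atm), above the separated molecules.

What of the standard state? The harmonic treatment now gives a barrier of 22.9 kcal/mol at ωB97M-V/def2-TZVP//B3LYP-D3(BJ)/def2-SVP in the gas phase, in free energy (harmonic, 1 M), above the separated molecules. The low-mode treatment gives a barrier of 23.5 kcal/mol at ωB97M-V/def2-TZVP//B3LYP-D3(BJ)/def2-SVP in the gas phase, in free energy (low modes after Grimme, 1 M), above the separated molecules.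

From where should the count begin? The climb can also come out as a barrier of 17.9 kcal/mol at ωB97M-V/def2-TZVP//B3LYP-D3(BJ)/def2-SVP in the gas phase, in electronic energy, above the complex of the two partners. The last kind of energy shows a barrier of 19.8 kcal/mol at ωB97M-V/def2-TZVP//B3LYP-D3(BJ)/def2-SVP in the gas phase, in free energy (low modes after Grimme, 1 M), above the complex of the two partners.

Where does the step lead? The path ends with a reaction energy of -43.7 kcal/mol at ωB97M-V/def2-TZVP//B3LYP-D3(BJ)/def2-SVP in the gas phase, in electronic energy, between the minima at the two ends of the path. The geometry's own method has a reaction energy of -38.6 kcal/mol at B3LYP-D3(BJ)/def2-SVP in the gas phase, in electronic energy, between the minima at the two ends of the path. The calculation finds a reaction energy of -50.3 kcal/mol at ωB97M-V/def2-TZVP//B3LYP-D3(BJ)/def2-SVP in the gas phase, in electronic energy, between the separate, relaxed molecules of the two sides. The blind forecast of -41.0 kcal/mol for the reaction energy in electronic energy between the separate, relaxed molecules of the two sides at ωB97M-V/def2-TZVP//B3LYP-D3(BJ)/def2-SVP in the gas phase came out 9.3 kcal/mol too high.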